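`C[c:10]1[n:4][cH:8][cH:1][n:5][n:2]1.C[Se][CH:3]=[CH2:9]`

A methyl group sits on C10 of the ring, between the ring nitrogens N2 and N4, and a methylseleno group sits on C3 of the vinyl partner, whose other end, C9, is a methylene end. The reaction as drawn is `C[c:10]1[n:4][cH:8][cH:1][n:5][n:2]1.C[Se][CH:3]=[CH2:9]>>C[Se][C@@H:3]1[C@:10]2(C)[N:4]=[CH:8][C@@H:1]([N:5]=[N:2]2)[CH2:9]1`. The step drawn here, read from left to right, is a Diels-Alder reaction of an azine with an alkene.

What is each molecule? `C[c:10]1[n:4][cH:8][cH:1][n:5][n:2]1` is a six-membered ring of three nitrogens and three carbons, in the sequence C10, N4, C8, C1, N5, N2. N2 and N5 are neighbours, and N4 stands between C10 and C8. C8 and C1 each carry one hydrogen. `[CH2:9]=[CH:3][Se]C` is methyl vinyl selenide: C3 carries one hydrogen and the selenium atom, the selenium carries its own methyl group, and C9 carries two hydrogens.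

Which atoms are joined? Two bonds form. C10-C3 is a new bond, linking the carbon with the methyl group to the carbon with selenium. C1-C9 is a new bond, linking a ring carbon with one hydrogen to the methylene end. C10 and C1 lie opposite each other in the ring, with two ring atoms on either side.

What becomes of the bonds already there? C3-C9 drops to a single bond. In the ring, C10-N2 drops to a single bond and C10-N4 drops to a single bond. N5-C1 drops to a single bond and C8-C1 drops to a single bond. N2-N5 rises to a double bond, and N4-C8 rises to a double bond.

What is new in `C[Se][C@H:3]1[CH2:9][C@H:1]2[CH:8]=[N:4][C@:10]1(C)[N:2]=[N:5]2`? C10 and C1 are now bridgeheads, each with four single bonds, linked by three bridges of two atoms each. The new bridge is the pair C3 and C9, and C3 bears the methylseleno group.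

Both barriers count from the separated molecules, at B3LYP-D3(BJ)/def2-SVP in the gas phase, with geometries and harmonic frequencies of that level; in this class two molecules meet at the saddle point.

Added here is the change in zero-point energy, the energy that a molecule's vibrations keep even at absolute zero.

A correction of +1.5 kcal/mol leads from 17.5 kcal/mol in electronic energy to 19.0 kcal/mol with zero-point energy.

Over 223 counted reactions of the class: a median of +1.8 kcal/mol, +1.5 kcal/mol to +2.1 kcal/mol for four in five.

Among these reactions a correction of +1.8 kcal/mol brought the electronic barrier to the one with zero-point energy, within a margin of 0.3 kcal/mol, in at least four cases in five.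

17.5 kcal/mol plus 1.8 kcal/mol makes 19.3 kcal/mol; computed: 19.0 kcal/mol; the gap, 0.3 kcal/mol, lies inside the margin.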